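Let us start with the drawing, and I want you to read it group by group. Here is the whole reaction, labels included: `Fc1ccc([C:7]#[N+:3][O-:8])cc1.[CH:2]#[CH:5]>>Fc1ccc(-[c:7]2[n:3][o:8][cH:5][cH:2]2)cc1`. Take the left-hand partner, `[O-:8][N+:3]#[C:7]c1ccc(F)cc1`. On C7 sits a benzene ring, and that ring carries a fluorine atom at the position para to C7. Next to C7 you find N3, which carries a formal positive charge, and next to N3 stands O8, which carries a formal negative charge. Now take the second partner, `[CH:2]#[CH:5]`. C2 and C5 each bear one hydrogen and nothing else, so you have no group at either end to tell them apart. Then look at the right-hand side, `Fc1ccc(-[c:7]2[cH:2][cH:5][o:8][n:3]2)cc1`. There you find a ring of five atoms, with the fluorine-bearing benzene ring attached to it. Read round that new ring and you meet C7, N3, O8, C5 and C2. C7 is now joined to C2, and O8 is now joined to C5, so two bonds form: C7-C2 and O8-C5. The drawing on the left has C7-N3 and C2-C5 as triple bonds, and both of these sit inside the new ring on the right.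

As drawn, from left to right, this step is a 1,3-dipolar cycloaddition of a nitrile oxide to an alkyne.

Now you need the terms on which we will talk. For this lecture, here the level is B3LYP-D3(BJ)/def2-SVP in the gas phase, energies are told in electronic energy and a barrier is measured from the complex of the two partners, save where something else is named. Also, bond orders are Wiberg bond orders in the IAO basis and charges are IAO charges.

Follow the path from the reactant end, and keep your eye on the four atoms C7, C2, O8 and C5. Where does the transition state lie? The transition state is reached at 24% of the stretch of the path in which the bonds change. Look at C7 and C2 there, and at O8 and C5. Once 24% of the stretch of the path in which the bonds change lies behind, the electronic energy at B3LYP-D3(BJ)/def2-SVP in the gas phase has come to 16.0 kcal/mol above the complex of the two partners; C7-C2 measures 2.21 Å (bond order 0.27), O8-C5 measures 2.34 Å (0.20).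

How high is the barrier? The climb comes out as a 16.0 kcal/mol barrier at B3LYP-D3(BJ)/def2-SVP in the gas phase, in electronic energy, above the complex of the two partners. Beside it stands an 18.5 kcal/mol barrier at ωB97M-V/def2-TZVP//B3LYP-D3(BJ)/def2-SVP in the gas phase, in electronic energy, above the complex of the two partners.

How far have the two forming bonds come at the transition state? At the transition state the two forming bonds stand, on average, at 19% of their change in bond order; under 40% counts as early and over 60% as late, so it is early; the per cent of the stretch measures something else, the place on the way. The path runs in one stage.

Now turn to another point of the path, and stay with C7 and C2, and with O8 and C5. Once 75% of the stretch of the path in which the bonds change lies behind, the electronic energy at B3LYP-D3(BJ)/def2-SVP in the gas phase has come to 32.3 kcal/mol below the complex of the two partners; C7-C2 measures 1.60 Å (bond order 1.03), O8-C5 measures 1.81 Å (0.81). Note that the point at 75% of that stretch is not the path's end: its energy stands 44.7 kcal/mol above the minimum at the product end of the path. The calculation gives a reaction energy of -77.0 kcal/mol at B3LYP-D3(BJ)/def2-SVP in the gas phase, in electronic energy, between the minima at the two ends of the path.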